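`CC(=O)[C:9]#[N+:3][O-:8].FC(F)(F)[CH:1]=[CH2:5]`

Notes to self on this cycloaddition, bonds up front. Two new bonds are made: C9-C1 forms and O8-C5 forms. Nothing breaks outright. As drawn, C9-N3 goes from triple to double, and C1-C5 drops to a single bond. The N3-O8 bond is drawn single on both sides, so the drawing is silent on it.

The players. One partner is `CC(=O)[C:9]#[N+:3][O-:8]`, an acetyl group on C9, then N3 with a formal plus charge and O8 with a formal minus charge. The other partner is `FC(F)(F)[CH:1]=[CH2:5]`, where C1 carries the trifluoromethyl group and C5 is the methylene end. The product is `CC(=O)[C:9]1=[N:3][O:8][CH2:5][C@H:1]1C(F)(F)F`. Reading its ring round: C9, N3, O8, C5, C1 and back to C9, five atoms. So the carbon end of the three-atom unit meets the substituted alkene carbon, and the oxygen end meets the methylene carbon. At the saddle point the reacting atoms form a ring of five atoms as well.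

Questions to carry along the path. Where do the atoms of the two new bonds stand at the start of the stretch in which the bonds change, and what does the energy look like there? Where on that stretch does the transition state lie? How high is it? Do the bond changes come in one go or in separate stages? At which place on the path does each new bond reach its midpoint?

Conventions, so I do not trip over them later: unless something else is named, an energy here is an electronic energy at B3LYP-D3(BJ)/def2-SVP in the gas phase, and a barrier is counted from the complex of the two partners. Also, the bond orders are of Wiberg's kind, in the IAO basis.

Start at the reactant end and look at the two gaps that have to close, carbon to carbon and oxygen to carbon. In the calculation, at 2% of the stretch of the path in which the bonds change the electronic energy at B3LYP-D3(BJ)/def2-SVP in the gas phase is 8.6 kcal/mol above the complex of the two partners, with C9-C1 at 2.56 Å (bond order 0.05), O8-C5 at 2.68 Å (0.05).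

Next thing to locate is the top of the profile. According to the computed path, the transition state lies at 33% of the stretch of the path in which the bonds change. On its character, judged by how far the bond changes have come, the transition state is early.

Now move past the top and look at the same two contacts again, lengths and bond orders side by side. Here at 51% of the stretch of the path in which the bonds change the electronic energy at B3LYP-D3(BJ)/def2-SVP in the gas phase is 9.7 kcal/mol above the complex of the two partners, with C9-C1 at 1.97 Å (bond order 0.55), O8-C5 at 2.23 Å (0.40).

That point sits close to where the midpoints of the new bonds are to be looked for. For the carbon-carbon contact, C9-C1 is half changed at 47% of the stretch of the path in which the bonds change. For the oxygen-carbon contact, O8-C5 is half changed at 56% of that stretch.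

On the question of one go or separate stages, along the path the bonds change in one stage.

Last, the height, kept for the end and given at both levels next to each other. The path's own top corresponds to a barrier of 13.7 kcal/mol in electronic energy above the complex of the two partners at B3LYP-D3(BJ)/def2-SVP in the gas phase. The single-point recalculation on the same geometries yields a barrier of 15.7 kcal/mol in electronic energy above the complex of the two partners at ωB97M-V/def2-TZVP//B3LYP-D3(BJ)/def2-SVP in the gas phase.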